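The bonds to be made in `[CH:2]#[N+:8][NH-:5].CCCC[C:4]#[CH:7]>>CCCC[c:4]1[cH:2][n:8][nH:5][cH:7]1` are C2-C4 and N5-C7. Nothing is drawn as broken outright: C2-N8 and C4-C7 are triple bonds on the left and bonds of a ring on the right, and N8-N5 stands in that ring as well. In `[CH:2]#[N+:8][NH-:5]`, C2 carries one hydrogen and is triple-bonded to N8, which bears the positive formal charge; N8 is bonded in turn to N5, which carries one hydrogen and the negative formal charge. In `[CH:7]#[C:4]CCCC`, C4 bears the butyl chain and is triple-bonded to C7, the terminal carbon. C2 joins C4 and N5 joins C7, so a five-membered ring closes in `CCCC[c:4]1[cH:2][n:8][nH:5][cH:7]1`, with the butyl chain on C4. The step drawn here, read from left to right, is a 1,3-dipolar cycloaddition of a nitrile imine to an alkyne.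

At the saddle point, the reacting atoms form a ring of five atoms. This structure and the minima on both sides were optimised at B3LYP-D3(BJ)/def2-SVP in the gas phase; each other level enters as a single point on those geometries. How high is the barrier at the geometry's own level, and what do the other levels give for the same step? What follows is electronic energy at B3LYP-D3(BJ)/def2-SVP in the gas phase, with each barrier counted from the separated molecules, wherever nothing else is named.

The calculation places the saddle point at a 7.7 kcal/mol barrier at B3LYP-D3(BJ)/def2-SVP in the gas phase, in electronic energy, above the separated molecules. With the functional kept and another basis set in place, the same geometries yield a 6.3 kcal/mol barrier at B3LYP-D3(BJ)/6-31G(d)//B3LYP-D3(BJ)/def2-SVP in the gas phase, in electronic energy, above the separated molecules. A level that differs in functional and in basis set gives a 12.0 kcal/mol barrier at M06-2X/def2-TZVP//B3LYP-D3(BJ)/def2-SVP in the gas phase, in electronic energy, above the separated molecules.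

Now the reaction energies, taken in the same order of levels. The step from the two reactants to the ring product carries a reaction energy of -108.0 kcal/mol at B3LYP-D3(BJ)/def2-SVP in the gas phase, in electronic energy, between the separate, relaxed molecules of the two sides. On the same geometries, the other basis set yields a reaction energy of -108.9 kcal/mol at B3LYP-D3(BJ)/6-31G(d)//B3LYP-D3(BJ)/def2-SVP in the gas phase, in electronic energy, between the separate, relaxed molecules of the two sides. The remaining level gives a reaction energy of -105.6 kcal/mol at M06-2X/def2-TZVP//B3LYP-D3(BJ)/def2-SVP in the gas phase, in electronic energy, between the separate, relaxed molecules of the two sides.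

Two shifts of the barrier remain, each taken against the geometry's own level. With the basis set exchanged, going from B3LYP-D3(BJ)/def2-SVP to B3LYP-D3(BJ)/6-31G(d)//B3LYP-D3(BJ)/def2-SVP, in electronic energy in the gas phase, lowers the barrier, counted from the separated molecules, by 1.4 kcal/mol. With functional and basis set both exchanged, going from B3LYP-D3(BJ)/def2-SVP to M06-2X/def2-TZVP//B3LYP-D3(BJ)/def2-SVP, in electronic energy in the gas phase, raises the barrier, counted from the separated molecules, by 4.3 kcal/mol.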